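Two bonds concern us in `O=c1n(CC#N)c[n:3]c2c1scc2-c1ccc(cc1)C.[CH3:9][Br:7]>>[CH3:9][n+:3]1cn(c(c2scc(-c3ccc(C)cc3)c21)=O)CC#N.[Br-:7]`: N3-C9 forms and C9-Br7 breaks. The drawing shows a halide displacement at carbon by a pyridine-type nitrogen.

Let us read the substrate slowly. A five-membered ring holding sulfur is fused to a six-membered ring holding two nitrogens, and a methylphenyl group is attached to the sulfur ring. One of those nitrogens bears the cyanomethyl group and is bonded to the carbonyl carbon. The other is N3, which carries no substituent in the substrate. In the product N3 bears the methyl carbon C9 and a formal positive charge, and Br7 is a bromide anion. We have two neutral molecules on the left and two ions on the right.

How high is the barrier for this step? And when we say the barrier, which energy do we mean, and from which zero do we count it?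

We need a convention on the board: gas-phase electronic energy is meant, measured from the separated molecules, where nothing else is named. The origin of coordinates and energies is OrbMol v2 (a neural network potential).

We begin with bare electronic energy, where this step has a barrier of 31.0 kcal/mol in electronic energy above the isolated molecules. The path was traced from a single starting conformer.

Now we move to free energy, with one term to define. The treatment of low modes after Grimme places each vibration's entropy between that of a harmonic oscillator and that of a free rotor, closer to the rotor the softer the vibration, while zero-point energy and enthalpy stay harmonic. With that treatment, this step has a barrier of 44.1 kcal/mol in free energy (low modes after Grimme, 298 K, 1 atm) above the separated molecules. Free energy in place of electronic energy lifts the barrier from the separated molecules by 13.1 kcal/mol.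

Now the other question: where does the count begin? With two partners in play, we have a second zero to consider. In electronic energy the step then shows a barrier of 37.0 kcal/mol in electronic energy above the two partners' complex. From the partners' complex the electronic barrier is 6.0 kcal/mol higher than from the separate molecules. In free energy the same saddle point has a barrier of 38.4 kcal/mol in free energy above the complex of both partners. The potential was fitted to ωB97M-V in def2-TZVPD.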